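Which bonds have to be made and broken in `O=[C:4]=[CH:6]Br.FC(F)[CH:2]=[O:7]>>O=[C:4]1[C@H:6](Br)[C@@H:2](C(F)F)[O:7]1`? C6-C2 and C4-O7 are the two bonds that form. C6-C4 drops to a single bond, and C2-O7 drops to a single bond; neither of them breaks.

As drawn, from left to right, this step is a [2+2] cycloaddition of a ketene with a carbonyl compound to a beta-lactone.

What is each molecule? The left side holds a ketene, in which C4 is double-bonded to its oxygen and to C6, and an aldehyde, in which C2 is double-bonded to O7. The right side holds one molecule, with a four-membered ring of C4, C6, C2 and O7, and C4 is its carbonyl carbon.

What sits at the reacting atoms? C6 bears a bromine and a hydrogen. C2 bears a difluoromethyl group and a hydrogen. Both carbons are stereocentres in the product, and the drawing specifies the configuration at each.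

A reaction energy is the difference between the separate, relaxed molecules of the two sides; the two levels differ in how the energy is computed, not in the structures: the geometries are those of B3LYP-D3(BJ)/def2-SVP; all energies are electronic energies in the gas phase.

From B3LYP-D3(BJ)/def2-SVP to B3LYP-D3(BJ)/def2-TZVP this step's reaction energy goes from -40.4 kcal/mol to -33.7 kcal/mol, a shift of +6.7 kcal/mol.

Over 383 counted steps of this class, the same change of level shifts the reaction energy by +6.3 kcal/mol in the median, by +5.4 kcal/mol to +7.4 kcal/mol in eight of ten; among those counted, this step lies inside that span.

Given a further step of the class, the estimate of the reaction energy at B3LYP-D3(BJ)/def2-TZVP is the value at B3LYP-D3(BJ)/def2-SVP plus 6.3 kcal/mol, allowing 1.1 kcal/mol, that span's farthest reach from its median; the margin is on the shift between the two levels alone, not on how accurate either level is.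

This step by the rule: -40.4 kcal/mol plus 6.3 kcal/mol comes to -34.1 kcal/mol, against -33.7 kcal/mol at B3LYP-D3(BJ)/def2-TZVP; the difference, 0.4 kcal/mol, is inside the margin.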